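Start with what sits on the reacting atoms. In `[CH:8]#[N+:9][CH2-:1]` you see a chain of three atoms: C8 carries one hydrogen, N9 in the middle carries the positive charge, and C1 carries the negative charge. In `C[C:2](C1OCCO1)=[CH2:6]` the alkene carbon C2 bears a methyl group and a dioxolane ring, while C6 is a bare methylene end. Now put the two together: `[CH:8]#[N+:9][CH2-:1].C[C:2](C1OCCO1)=[CH2:6]>>C[C@:2]1(C2OCCO2)[CH:8]=[N:9][CH2:1][CH2:6]1`. C8-C2 forms and C1-C6 forms. The product has a five-membered ring. As drawn, from left to right, this step is a 1,3-dipolar cycloaddition of a nitrile ylide to an alkene.

What would you forecast from these structures alone? The forecaster reasoned that the alkene is electronically unactivated. It reasoned that the methyl group and the acetal carbon bring no conjugation. It judged that the frontier orbitals of the dipole lay close to those of a simple alkene. The forecaster argued that the groups on C2 stand where C8 must approach. These groups should add some cost at the transition state. And the energy of the whole step? The forecaster reasoned that strong sigma bonds would replace one carbon-carbon pi bond and the weak pi system of the dipole. It expected a stable imine to add to the payoff. It concluded that the step would run downhill.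

Now the calculation. The level is ωB97M-V/def2-TZVP//B3LYP-D3(BJ)/def2-SVP in the gas phase, the energies are given in electronic energy and a barrier is counted from the separated molecules, unless something else is named. How high is the saddle point? The calculation gives a 7.7 kcal/mol barrier at ωB97M-V/def2-TZVP//B3LYP-D3(BJ)/def2-SVP in the gas phase, in electronic energy, above the separated molecules. The blind forecast of 9.0 kcal/mol for the barrier in electronic energy above the separated molecules at ωB97M-V/def2-TZVP//B3LYP-D3(BJ)/def2-SVP in the gas phase lies 1.3 kcal/mol over the calculated value and counts as a hit.

But which kind of energy do you mean? Zero-point energy is the vibrational energy that a molecule keeps even at absolute zero. With that term in place you reach an 8.8 kcal/mol barrier at ωB97M-V/def2-TZVP//B3LYP-D3(BJ)/def2-SVP in the gas phase, in electronic energy with zero-point energy, above the separated molecules. Enthalpy brings an 8.2 kcal/mol barrier at ωB97M-V/def2-TZVP//B3LYP-D3(BJ)/def2-SVP in the gas phase, in enthalpy, above the separated molecules. Free energy is the next kind, and it comes to a 20.6 kcal/mol barrier at ωB97M-V/def2-TZVP//B3LYP-D3(BJ)/def2-SVP in the gas phase, in free energy (harmonic, 1 atm), above the separated molecules. Treat the low modes after Grimme and the barrier stands at a 21.0 kcal/mol barrier at ωB97M-V/def2-TZVP//B3LYP-D3(BJ)/def2-SVP in the gas phase, in free energy (low modes after Grimme, 1 atm), above the separated molecules. What about the standard state? Change it and you find an 18.7 kcal/mol barrier at ωB97M-V/def2-TZVP//B3LYP-D3(BJ)/def2-SVP in the gas phase, in free energy (harmonic, 1 M), above the separated molecules. The Grimme treatment in that state shows a 19.1 kcal/mol barrier at ωB97M-V/def2-TZVP//B3LYP-D3(BJ)/def2-SVP in the gas phase, in free energy (low modes after Grimme, 1 M), above the separated molecules.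

From where do you count? So far the zero was the separated molecules. The complex of the two partners is the other zero, and from there you get an 11.7 kcal/mol barrier at ωB97M-V/def2-TZVP//B3LYP-D3(BJ)/def2-SVP in the gas phase, in electronic energy, above the complex of the two partners. Free energy from that zero gives a 14.1 kcal/mol barrier at ωB97M-V/def2-TZVP//B3LYP-D3(BJ)/def2-SVP in the gas phase, in free energy (harmonic, 1 atm), above the complex of the two partners. How far apart do the two zeros lie? Counted from the complex of the two partners the barrier in electronic energy at B3LYP-D3(BJ)/def2-SVP in the gas phase is 5.5 kcal/mol higher than counted from the separated molecules. One caution: in a basis of this size each partner borrows the other's basis functions once the two are close, which lowers the complex and the transition state by a few kcal/mol against the separated molecules (basis-set superposition).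

Where does the step lead? The step shows a reaction energy of -77.1 kcal/mol at ωB97M-V/def2-TZVP//B3LYP-D3(BJ)/def2-SVP in the gas phase, in electronic energy, between the separate, relaxed molecules of the two sides. The path shows a reaction energy of -72.4 kcal/mol at ωB97M-V/def2-TZVP//B3LYP-D3(BJ)/def2-SVP in the gas phase, in electronic energy, between the minima at the two ends of the path. The path also shows a reaction energy of -64.8 kcal/mol at B3LYP-D3(BJ)/def2-SVP in the gas phase, in electronic energy, between the minima at the two ends of the path. The blind forecast of -53.0 kcal/mol for the reaction energy in electronic energy between the separate, relaxed molecules of the two sides at ωB97M-V/def2-TZVP//B3LYP-D3(BJ)/def2-SVP in the gas phase lies 24.1 kcal/mol over the calculated value.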